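In `C[C:5](=[O:1])/[CH:4]=[CH:7]/C(F)(F)F.[CH2:8]=[CH2:2]>>C[C:5]1=[CH:4][C@@H:7](C(F)(F)F)[CH2:8][CH2:2][O:1]1`, two bonds have to be made, C7-C8 and O1-C2. Nothing is cut in two: C5-O1, C7-C4 and C8-C2 each drops to a single bond, while C4-C5 rises to a double bond. In `C[C:5](=[O:1])/[CH:4]=[CH:7]/C(F)(F)F`, C5 carries a methyl group and O1, and C7 carries the trifluoromethyl group. The chain O1, C5, C4, C7 thus has O1 and C7 as its ends, and C8 and C2 are the two carbons of `[CH2:8]=[CH2:2]`. The product `C[C:5]1=[CH:4][C@@H:7](C(F)(F)F)[CH2:8][CH2:2][O:1]1` has a six-membered ring made up of O1, C5, C4, C7, C8 and C2, with the methyl group still on C5 and the trifluoromethyl group still on C7.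

The step drawn here, read from left to right, is a hetero-Diels-Alder reaction of a heterodiene with an alkene.

The saddle point of this step and the minima on both sides were optimised at B3LYP-D3(BJ)/def2-SVP. The two other levels discussed here are single points on those geometries. How high is the barrier at each of the three levels? How far do the two single-point barriers lie from the barrier at the geometry's own level? And what reaction energy does each level assign to the step?

Energies are given in electronic energy at B3LYP-D3(BJ)/def2-SVP in the gas phase and a barrier is counted from the separated molecules, unless something else is named. The optimisation level itself gives a 17.1 kcal/mol barrier at B3LYP-D3(BJ)/def2-SVP in the gas phase, in electronic energy, above the separated molecules. The first single-point calculation yields a 22.8 kcal/mol barrier at B3LYP/6-31G(d)//B3LYP-D3(BJ)/def2-SVP in the gas phase, in electronic energy, above the separated molecules. The second yields a 22.4 kcal/mol barrier at M06-2X/6-311+G(d,p)//B3LYP-D3(BJ)/def2-SVP in the gas phase, in electronic energy, above the separated molecules.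

Now the reaction energies, taken in the same order. The optimisation level itself gives a -36.8 kcal/mol reaction energy at B3LYP-D3(BJ)/def2-SVP in the gas phase, in electronic energy, between the separate, relaxed molecules of the two sides. The first single-point calculation yields a -30.1 kcal/mol reaction energy at B3LYP/6-31G(d)//B3LYP-D3(BJ)/def2-SVP in the gas phase, in electronic energy, between the separate, relaxed molecules of the two sides. The second yields a -38.0 kcal/mol reaction energy at M06-2X/6-311+G(d,p)//B3LYP-D3(BJ)/def2-SVP in the gas phase, in electronic energy, between the separate, relaxed molecules of the two sides.

That leaves the distance between the barriers, measured against the level at which the structures were optimised. For the first single-point calculation, from B3LYP-D3(BJ)/def2-SVP to B3LYP/6-31G(d)//B3LYP-D3(BJ)/def2-SVP the barrier, counted from the separated molecules, rises by 5.7 kcal/mol; both barriers are in electronic energy in the gas phase. For the second, from B3LYP-D3(BJ)/def2-SVP to M06-2X/6-311+G(d,p)//B3LYP-D3(BJ)/def2-SVP the barrier, counted from the separated molecules, rises by 5.3 kcal/mol; both barriers are in electronic energy in the gas phase.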